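`C[C:1](=[CH:7]/N)/[C:5](N)=[CH:9]\C`

What happens to the atoms in this step, bond by bond, and what does its barrier come to?

Let us begin with the ring in which the bonds change: at the saddle point the reacting atoms C1, C5, C9 and C7 form a ring of four atoms, and the step as drawn is `C[C:1](=[CH:7]/N)/[C:5](N)=[CH:9]\C>>C[C:1]1=[C:5](N)[CH:9](C)[CH:7]1N`. In this step, as in every member of its class, a carbon-carbon bond forms, a carbon-carbon single bond becomes a double bond and two carbon-carbon double bonds become single bonds; the members are steps that start from one molecule, all from a public data set and recomputed here. The sorting looks at the changing bonds and at which of them share an atom, at nothing beyond in the molecule; the members hold up to 10 non-hydrogen atoms.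

Now take the reactant slowly. It is a diene, a chain of four carbons in the order C7, C1, C5, C9, with a double bond at each end of the chain and the single bond C1-C5 in the middle. C7 bears an amino group and a hydrogen, C1 a methyl group, C5 an amino group, and C9 a methyl group and a hydrogen. The two chain ends are joined: the new bond C7-C9 forms. C1-C7 drops to a single bond, C5-C9 drops to a single bond, and C1-C5 rises to a double bond. The product is a cyclobutene, whose new double bond joins the methyl-bearing C1 to the amino-bearing C5, while the new single bond joins C7, with its amino group and hydrogen, to C9, with its methyl group and hydrogen.

In this class one molecule passes through the saddle point; level, geometries and harmonic frequencies: B3LYP-D3(BJ)/def2-SVP, gas phase; both barriers count from the minimum at the reactant end of the path. The zero-point energy is the vibrational energy left at absolute zero; the saddle point's share less the starting point's is added to the electronic barrier. The electronic barrier of this step, 48.8 kcal/mol, becomes 47.3 kcal/mol with zero-point energy: the correction amounts to -1.5 kcal/mol. The class is counted over 344 steps: their median correction is -1.3 kcal/mol, and four in five of them fall between -1.8 kcal/mol and -0.8 kcal/mol; the step told here lies inside that range. The rule to carry over: electronic barrier less 1.3 kcal/mol gives the barrier with zero-point energy, within 0.5 kcal/mol for at least four in five counted steps. Checked on this step itself: 47.5 kcal/mol from the rule, 47.3 kcal/mol from the calculation, a distance of 0.2 kcal/mol, inside the margin.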